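Two new bonds have to be made in `C[N-:3][N+:4]#[C:7]c1ccc(Cl)cc1.N#CC[N:8]=[CH2:2]>>C[N:3]1[N:4]=[C:7](c2ccc(Cl)cc2)[N:8](CC#N)[CH2:2]1`: C7-N8 and N3-C2. Nothing has to be broken outright. What gives way is multiple bonding: N8-C2 drops to a single bond, and C7-N4, drawn triple on the left, stands double on the right. In `C[N-:3][N+:4]#[C:7]c1ccc(Cl)cc1`, N3 carries the methyl group and the formal negative charge, N4 carries the formal positive charge, and C7 carries the chlorophenyl group. In `[CH2:2]=[N:8]CC#N`, N8 carries the cyanomethyl group and C2 is the methylene end of the double bond. The product `C[N:3]1[CH2:2][N:8](CC#N)[C:7](c2ccc(Cl)cc2)=[N:4]1` holds a ring of five atoms, in the order N3, N4, C7, N8, C2, and it is drawn with no formal charges. The chain N3, N4, C7 supplies three of these ring atoms, and the pair N8, C2 supplies the other two. The cyano group and the chlorine atom lie outside the bonds that change, and each stays where it is drawn on the left.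

The step drawn here, read from left to right, is a 1,3-dipolar cycloaddition of a nitrile imine to an imine.

The structures leave the path itself open, and the calculation can be followed along it. In what comes, the level is B3LYP-D3(BJ)/def2-SVP in the gas phase, the energies are given in electronic energy and a barrier is counted from the complex of the two partners, unless something else is named. By bond order is meant the Wiberg bond order in the IAO basis.

Attention goes to the pairs C7 with N8 and N3 with C2, the atoms of the two new bonds. At 1% of the stretch of the path in which the bonds change, the electronic energy at B3LYP-D3(BJ)/def2-SVP in the gas phase is 6.4 kcal/mol above the complex of the two partners, with C7-N8 at 2.81 Å (bond order 0.03), N3-C2 at 2.65 Å (0.07).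

Where, along this stretch, does the transition state lie? 45% of the stretch of the path in which the bonds change lies before the transition state. How far have the two forming bonds come at that saddle point? The two forming bonds have made 23% of their change in bond order at the transition state, on average: by that measure (under 40% early, over 60% late) it is early; where it lies on the way, in per cent of the stretch, is another measure. How high does the transition state stand? The calculation gives a barrier of 9.7 kcal/mol above the complex of the two partners, in electronic energy at B3LYP-D3(BJ)/def2-SVP in the gas phase. Beside it stands a barrier of 11.4 kcal/mol above the complex of the two partners, in electronic energy at ωB97M-V/def2-TZVP//B3LYP-D3(BJ)/def2-SVP in the gas phase.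

Do N3-C2 and C7-N8 change together or one after the other? Along the path N3-C2 and C7-N8 change together. In the same terms, along the path the bonds change in one stage. For each bond taken alone, N3-C2 is half changed at 62% of the stretch of the path in which the bonds change, and C7-N8 is half changed at 66% of that stretch.

The pairs C7 with N8 and N3 with C2 come up again. At 76% of the stretch of the path in which the bonds change, the electronic energy at B3LYP-D3(BJ)/def2-SVP in the gas phase is 7.1 kcal/mol below the complex of the two partners, with C7-N8 at 1.88 Å (bond order 0.68), N3-C2 at 1.83 Å (0.71). From the point at 76% of that stretch the energy has 44.3 kcal/mol yet to fall to the minimum at the product end of the path. The step as a whole has a -51.4 kcal/mol reaction energy between the minima at the two ends of the path, in electronic energy at B3LYP-D3(BJ)/def2-SVP in the gas phase.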